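`C/[N:7]=[CH:3]/[CH:8]=[CH:6]\[O:5][SiH:9](C)C>>C[N:7](/[CH:3]=[CH:8]\[CH:6]=[O:5])[SiH:9](C)C`

`C[SiH:9](C)[O:5]/[CH:6]=[CH:8]\[CH:3]=[N:7]\c1ccc(C#N)cc1>>C[SiH:9](C)[N:7](c1ccc(C#N)cc1)/[CH:3]=[CH:8]\[CH:6]=[O:5]`

The pair shown is made of two reactions of a single class: from left to right as drawn, a 1,5-shift of a silyl group from oxygen to nitrogen each time.

Both reactions are built on one open chain of five atoms, running N7, C3, C8, C6, O5, and on one silyl group whose silicon, Si9, carries a hydrogen and two methyl groups. On the left-hand side of the methyl member and of the 4-cyanophenyl member, the chain is an imine at its N7 end and a silyl enol ether at its O5 end, with Si9 bonded to O5. On the right-hand side of each, the chain is an aldehyde at its O5 end and an enamine at its N7 end, with Si9 bonded to N7. The bond changes are identical in the two members. The right-hand side has the new bond N7-Si9, and O5-Si9 is lost. C3-C8 rises to a double bond, and so does C6-O5, while N7-C3 and C8-C6 each drop to a single bond. The one group changed from member to member is the substituent on N7: a methyl group in the methyl member and a 4-cyanophenyl group in the 4-cyanophenyl member. On both sides of each reaction this group stands directly on N7, an atom whose bonds change. In the 4-cyanophenyl member, a ring carbon is bonded to N7, and the cyano group stands on the ring carbon para to it.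

Two reaction energies within 1.0 kcal/mol of each other are too close to call; otherwise the more negative one is named as the lower; the level B3LYP-D3(BJ)/def2-SVP and electronic energy are common to the four reaction energies; the same structures, those optimised in the gas phase, are used in both media; a reaction energy is, for both members, the difference between the reactant and the product, each at its lowest located minimum, left-hand side subtracted from right-hand side.

The reaction energies in the gas phase are -0.8 kcal/mol (the methyl member) and 3.3 kcal/mol (the 4-cyanophenyl member): a difference of 4.1 kcal/mol, and the methyl member lies lower.

Taken in a conductor-like polarizable continuum model of toluene, the reaction energy is -1.7 kcal/mol in the methyl member's case and 2.7 kcal/mol in the 4-cyanophenyl member's: a difference of 4.4 kcal/mol, and the methyl member lies lower.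

Run the 4-cyanophenyl member's reaction forwards and the methyl member's backwards, on paper: the energy of that exchange is the 4-cyanophenyl member's reaction energy less the methyl member's.

The shifts from the gas phase to the conductor-like model of toluene are -0.9 kcal/mol (the methyl member) and -0.6 kcal/mol (the 4-cyanophenyl member); the difference reads +4.1 kcal/mol in the gas phase and +4.4 kcal/mol in the conductor-like model of toluene and so changes by 0.3 kcal/mol.

The count for this class covers 32 pairs built from 35 reactions: 0.3 kcal/mol is the median size of a difference's change, 0.6 kcal/mol that of a reaction energy's shift; in eight pairs out of ten the change is 0.6 kcal/mol or less; a lower member is named in the gas phase in 20 pairs; in the conductor-like model of toluene that member stays lower in 19, gives way in none, and the call is too close in 1; that count includes this pair.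

If a further pair from the class is to be judged, take the difference as it stands in the gas phase and use that value in the conductor-like model of toluene: eight pairs out of ten stay within 0.6 kcal/mol; in 19 of the 20 ranked pairs the lower member stays the same; single reaction energies are shifted at least twice as much, 0.6 kcal/mol against 0.3 kcal/mol in the median; the 0.6 kcal/mol reflects how the differences scatter, not how accurate the continuum model is.

Held against that rule, this pair's difference changes by 0.3 kcal/mol, within the rule's 0.6 kcal/mol; and the methyl member keeps the lower reaction energy from the gas phase to the conductor-like model of toluene.

How often such an estimate holds was counted on some computed cases of the class; for further cases it may hold less often.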